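`CC[N:3]=[N+:7]=[N-:1].C/[CH:9]=[CH:8]/[N+](=O)[O-]>>CC[N:3]1[N:7]=[N:1][C@H:8]([N+](=O)[O-])[C@H:9]1C`

`CC[N:3]=[N+:7]=[N-:1].C/[CH:9]=[CH:8]/C>>CC[N:3]1[N:7]=[N:1][C@@H:8](C)[C@@H:9]1C`

One class holds both reactions shown: taken from left to right as drawn, either one is a 1,3-dipolar cycloaddition of an azide to an alkene.

The single change between the two structures is one group: a nitro group in the nitro member, a methyl group in the methyl member. On the left-hand side of each reaction stand two separate molecules. One is ethyl azide, a chain of the three nitrogens N3, N7 and N1, with the ethyl group on N3, a formal positive charge on N7 and a formal negative charge on N1. The other is an alkene with a C9-C8 double bond and a methyl group on C9. On the right-hand side of each reaction stands one molecule, with a ring of five atoms: N3, N7, N1, C8 and C9. Two bonds stand on the right-hand side that the left-hand side does not have: N3-C9 and N1-C8. N3-N7 drops to a single bond, and C9-C8 drops to a single bond. The formal charges on N7 and N1 are gone. The varied group stands directly on C8, an atom whose bonds change: on the left-hand side at one end of the double bond, on the right-hand side on a ring carbon bonded to N1 and C9.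

Only the medium changes; the reaction energies stay electronic and at B3LYP-D3(BJ)/def2-SVP; a difference of 1.0 kcal/mol or less is too close to call; above that, the lower reaction energy is the more negative or less positive one; both reaction energies are defined alike: the difference between the separate, relaxed molecules of the two sides, with the left-hand side subtracted; reactants and products keep their gas-phase structures, and the solvent model is applied to these in a single-point calculation.

For the reaction energy in the gas phase the calculation returns -26.5 kcal/mol for the nitro member and -29.0 kcal/mol for the methyl member: a difference of 2.5 kcal/mol, and the methyl member lies lower.

In a conductor-like polarizable continuum model of acetonitrile, -26.8 kcal/mol is computed as the reaction energy of the nitro member, -31.0 kcal/mol as that of the methyl member: a difference of 4.2 kcal/mol, and the methyl member lies lower.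

The difference, the methyl member's reaction energy less the nitro member's, is itself a reaction energy: that of a formal exchange, the methyl member's reaction run forwards and the nitro member's run backwards.

The shifts from the gas phase to the conductor-like model of acetonitrile are -0.3 kcal/mol (the nitro member) and -2.0 kcal/mol (the methyl member): the difference goes from -2.5 kcal/mol to -4.2 kcal/mol, a change of 1.7 kcal/mol.

For this class the count runs over 837 pairs, which draw on 758 reactions: a pair's difference changes by a median of 0.5 kcal/mol, against 1.0 kcal/mol for a reaction energy alone, both as sizes; in eight pairs out of ten the change is 1.3 kcal/mol or less; ranking is possible in the gas phase for 574 pairs: in the conductor-like model of acetonitrile the ranking comes out the same in 505, opposite in 8, too close to call in 61; this pair was itself counted for the class.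

If a further pair from the class is to be judged, no correction is applied: the difference in the gas phase is taken over in the conductor-like model of acetonitrile, and eight times out of ten that misses by 1.3 kcal/mol or less; the ranking is kept in 505 of 574 ranked pairs; single reaction energies are shifted at least twice as much, 1.0 kcal/mol against 0.5 kcal/mol in the median; what is measured is the change of medium, not the error of the continuum model.

For this pair the rule is off by 1.7 kcal/mol, a miss outside the 1.3 kcal/mol that covers eight pairs in ten; in the gas phase as in the conductor-like model of acetonitrile, the lower reaction energy belongs to the methyl member.

How often such an estimate holds was counted on some computed cases of the class; for further cases it may hold less often.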